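`C[S:7][O:2][C:8]1([C:5]#[C:9]C2CC2)CCCC1`

The bond to be made is C9-S7 and the bond to be broken is C8-O2 in the reaction `C[S:7][O:2][C:8]1([C:5]#[C:9]C2CC2)CCCC1>>C[S@:7](=[O:2])[C:9](C1CC1)=[C:5]=[C:8]1CCCC1`. The step drawn here, read from left to right, is a [2,3]-sigmatropic rearrangement of a propargylic sulfenate to an allenyl sulfoxide. The reactant, `C[S:7][O:2][C:8]1([C:5]#[C:9]C2CC2)CCCC1`, has a sulfur atom, S7, that bears a methyl group and is singly bonded to O2. O2 is bonded to C8, a member of a cyclopentane ring. C8 also bears the alkyne unit: C5 is bonded to C8 and joined by a triple bond to C9, and C9 carries a cyclopropyl group. The atoms S7, O2, C8, C5 and C9 form an open chain in this molecule, and the new bond joins its two ends. The product, `C[S@:7](=[O:2])[C:9](=[C:5]=[C:8]1CCCC1)C1CC1`, is a sulfoxide in which S7 bears the methyl group, O2 and C9. Its O2-S7 bond rises to a double bond. C5-C8 also rises to a double bond, while C9-C5, a triple bond in the reactant, is a double bond in the product. These two double bonds share C5 and make up the allene unit, with the cyclopropyl group and S7 on C9 at one terminus and the cyclopentane ring at C8 on the other. S7 is drawn with a defined configuration in the product and with none in the reactant. The two levels differ in how the energy is computed, not in the structures: the geometries are those of B3LYP-D3(BJ)/def2-SVP; the energies are electronic, in the gas phase; reaction energies are differences between the reactant and the product, each at its lowest located minimum. This step's reaction energy is 1.4 kcal/mol at M06-2X/def2-TZVP and -0.8 kcal/mol at ωB97M-V/def2-TZVP; that is a shift of -2.2 kcal/mol; the reaction energy's sign turns between the two levels. In this class, with 138 steps counted, shifts run from -3.4 kcal/mol to -1.9 kcal/mol in eight cases of ten, with a median of -2.6 kcal/mol; this step is not among those counted; it lies inside that span. For a further step of this class, take 2.6 kcal/mol off the value at M06-2X/def2-TZVP, and the result estimates that step's reaction energy at ωB97M-V/def2-TZVP, with a margin of 0.8 kcal/mol, as far as that span reaches from the median; such a margin covers the move from one level to the other and says nothing of the error left at the second. On this step: 1.4 kcal/mol less 2.6 kcal/mol gives -1.2 kcal/mol; the value computed at ωB97M-V/def2-TZVP is -0.8 kcal/mol, a gap of 0.4 kcal/mol, inside the margin; the rule aside, 2.2 kcal/mol separates the value at M06-2X/def2-TZVP from the value at ωB97M-V/def2-TZVP.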